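Let us put the two partners on the board: the diene `N#C[c:3]1[cH:9][cH:4]o[cH:1]1` and the dienophile `O=C1C=C(Br)C(=O)[CH:8]=[CH:2]1`. The same two molecules start all eight paths, and what differs is where they meet and how. The dienophile offers two ring double bonds. One is C8-C2, with hydrogen on both carbons. The other is easiest to see in the same molecule with a second set of labels, `O=C1C=CC(=O)[CH:7]=[C:10]1Br`: it is C7-C10, and C10 carries the bromine. On the diene, C1 and C4 are the carbons next to the ring oxygen, and C1 stands beside C3, which bears the cyano group.

Path 3 and path 4 form C4-C8 and C1-C2. Path 1 and path 2 form C4-C2 and C1-C8. Path 5 and path 6 form C4-C10 and C1-C7. Path 7 and path 8 form C4-C7 and C1-C10. In each of these pairs one path is endo and one exo: path 3, path 1, path 5 and path 7 are endo, the other four exo. At each transition state the reacting atoms form a ring of six atoms. Across the diene, C9-C3 rises to a double bond, while C4-C9 and C3-C1 drop to single bonds, as does the dienophile's reacting double bond, C8-C2 or C7-C10. So we have three questions on the board. Which double bond, which pairing of ends, endo or exo: how high is the barrier for each? And how far has each new bond come?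

We begin at C8-C2 with the endo path 3. The saddle point shows lengths of 2.19 Å for C4-C8 and 1.96 Å for C1-C2 at the transition state of path 3. Before any energy, a convention: unless something else is named, an energy here is an electronic energy at ωB97M-V/def2-TZVP on geometries from B3LYP-D3(BJ)/def2-SVP in the gas phase and a barrier is counted from the separated molecules. That structure comes with a 16.1 kcal/mol barrier in electronic energy above the separated molecules at ωB97M-V/def2-TZVP//B3LYP-D3(BJ)/def2-SVP in the gas phase on path 3.

Swapping the pairing at C8-C2 and staying endo brings us to lengths of 2.14 Å for C4-C2 and 2.00 Å for C1-C8 at the transition state of path 1. Its barrier comes out as a 16.5 kcal/mol barrier in electronic energy above the separated molecules at ωB97M-V/def2-TZVP//B3LYP-D3(BJ)/def2-SVP in the gas phase on path 1.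

Now we cross to C7-C10, endo, with C4-C10 and C1-C7 forming. The optimised structure has lengths of 2.30 Å for C4-C10 and 1.89 Å for C1-C7 at the transition state of path 5. The calculation attaches a 19.2 kcal/mol barrier in electronic energy above the separated molecules at ωB97M-V/def2-TZVP//B3LYP-D3(BJ)/def2-SVP in the gas phase on path 5.

The exo version of that pairing shows lengths of 2.46 Å for C4-C10 and 1.81 Å for C1-C7 at the transition state of path 6. With it goes a 20.4 kcal/mol barrier in electronic energy above the separated molecules at ωB97M-V/def2-TZVP//B3LYP-D3(BJ)/def2-SVP in the gas phase on path 6.

Swapping the pairing at C7-C10 and staying exo, we arrive at lengths of 1.95 Å for C4-C7 and 2.25 Å for C1-C10 at the transition state of path 8. Here we write down a 20.3 kcal/mol barrier in electronic energy above the separated molecules at ωB97M-V/def2-TZVP//B3LYP-D3(BJ)/def2-SVP in the gas phase on path 8.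

Its endo counterpart has lengths of 2.03 Å for C4-C7 and 2.10 Å for C1-C10 at the transition state of path 7. Next to it goes an 18.5 kcal/mol barrier in electronic energy above the separated molecules at ωB97M-V/def2-TZVP//B3LYP-D3(BJ)/def2-SVP in the gas phase on path 7.

Back at C8-C2, two exo paths remain. One shows lengths of 2.16 Å for C4-C2 and 2.01 Å for C1-C8 at the transition state of path 2, and it comes to a 17.4 kcal/mol barrier in electronic energy above the separated molecules at ωB97M-V/def2-TZVP//B3LYP-D3(BJ)/def2-SVP in the gas phase on path 2. The other shows lengths of 2.25 Å for C4-C8 and 1.95 Å for C1-C2 at the transition state of path 4, and it comes to a 17.6 kcal/mol barrier in electronic energy above the separated molecules at ωB97M-V/def2-TZVP//B3LYP-D3(BJ)/def2-SVP in the gas phase on path 4.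

Where does that leave path 3 and path 1? The barrier in electronic energy above the separated molecules at ωB97M-V/def2-TZVP//B3LYP-D3(BJ)/def2-SVP in the gas phase of path 3 and that of path 1 lie 0.4 kcal/mol apart, which counts as about the same. Path 3 and path 1 lie too close to name a winner. At the other side of the board, the highest barriers in electronic energy above the separated molecules at ωB97M-V/def2-TZVP//B3LYP-D3(BJ)/def2-SVP in the gas phase in the series are about the same: 20.4 kcal/mol on path 6 and 20.3 kcal/mol on path 8. The whole series spans a range of 4.3 kcal/mol between the lowest and the highest value of the barrier in electronic energy above the separated molecules at ωB97M-V/def2-TZVP//B3LYP-D3(BJ)/def2-SVP in the gas phase in the series.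

What sets the transition states apart? The transition state is central in all eight paths. Now the new bonds themselves, where by bond order is meant the Wiberg bond order in the IAO basis, at B3LYP-D3(BJ)/def2-SVP. How far has each one come? At the transition state of path 5, C1-C7 is further along than C4-C10. There C1-C7 has covered 62% of the way to its product bond order at the transition state of path 5, and C4-C10 has covered 35% of the way to its product bond order. C1-C7 is further along than C4-C10 at the transition state of path 6. There C1-C7 has covered 67% of the way to its product bond order at the transition state of path 6, and C4-C10 has covered 28% of the way to its product bond order. At C8-C2, C1-C2 is further along than C4-C8 at the transition state of path 4. Its endo counterpart gives us this pair: C1-C2 has covered 56% of the way to its product bond order at the transition state of path 3, and C4-C8 has covered 41% of the way to its product bond order. On the remaining endo path at C8-C2, C1-C8 has covered 54% of the way to its product bond order at the transition state of path 1, and C4-C2 has covered 45% of the way to its product bond order.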